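In `CC(=O)O/[CH:6]=[CH:8]\[O:9][CH2:3]/[CH:7]=[CH:5]/C` the reacting atoms make up a chain of six: C6 and C8 share a double bond, C8 is bonded to the ether oxygen O9, O9 to the methylene carbon C3, C3 to C7, and C7 shares a double bond with C5. C6 carries an acetoxy group and C5 a methyl group; the other carbons of the chain carry hydrogen alone. The product `CC(=O)O[C@@H:6]([C@@H:5](C)[CH:7]=[CH2:3])[CH:8]=[O:9]` shows what has to happen. C6-C5 forms between the two ends of the chain. O9-C3 breaks. C8-O9 rises to a double bond, that of an aldehyde, and C3-C7 rises to a double bond, that of a terminal vinyl group. C6-C8 drops to a single bond, and C7-C5 drops to a single bond. C6 and C5 become neighbouring stereocentres, one bearing the acetoxy group and the other the methyl group.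

At the saddle point the reacting atoms form a ring of six atoms in a chair shape. The saddle point and the minima on both sides of it were optimised at B3LYP-D3(BJ)/def2-SVP in the gas phase; every other level enters as a single point on those geometries. What this case can show is limited to these levels and this one saddle point. How high is the barrier at the level of the geometries? What does each of the other levels give for it, and for the reaction energy? How far does each stand from the level of the geometries, and in which direction?

The convention comes before any energy: barriers are counted from the reactant at its lowest located minimum; unless something else is named they are given in electronic energy, in the gas phase, at B3LYP-D3(BJ)/def2-SVP. For the barrier, on the geometries optimised at B3LYP-D3(BJ)/def2-SVP, the saddle point's and those of the minima on both sides, the barrier in electronic energy above the reactant at its lowest located minimum in the gas phase comes to 24.4 kcal/mol at B3LYP-D3(BJ)/def2-SVP, 29.6 kcal/mol at B3LYP/def2-SVP, 22.1 kcal/mol at B3LYP-D3(BJ)/def2-TZVP, 30.4 kcal/mol at M06-2X/6-31G(d), 27.8 kcal/mol at PBE0-D3(BJ)/def2-SVP and 29.4 kcal/mol at ωB97X-D/def2-TZVP.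

The reaction energies form a separate set. The level of the geometries yields a reaction energy of -17.6 kcal/mol in electronic energy between the separate, relaxed molecules of the two sides at B3LYP-D3(BJ)/def2-SVP in the gas phase. Leaving out the dispersion term leads to a reaction energy of -14.4 kcal/mol in electronic energy between the separate, relaxed molecules of the two sides at B3LYP/def2-SVP//B3LYP-D3(BJ)/def2-SVP in the gas phase. With the triple-zeta basis set the result is a reaction energy of -17.8 kcal/mol in electronic energy between the separate, relaxed molecules of the two sides at B3LYP-D3(BJ)/def2-TZVP//B3LYP-D3(BJ)/def2-SVP in the gas phase. The next level has a reaction energy of -18.6 kcal/mol in electronic energy between the separate, relaxed molecules of the two sides at M06-2X/6-31G(d)//B3LYP-D3(BJ)/def2-SVP in the gas phase. Then comes a reaction energy of -18.2 kcal/mol in electronic energy between the separate, relaxed molecules of the two sides at PBE0-D3(BJ)/def2-SVP//B3LYP-D3(BJ)/def2-SVP in the gas phase. The remaining level returns a reaction energy of -19.8 kcal/mol in electronic energy between the separate, relaxed molecules of the two sides at ωB97X-D/def2-TZVP//B3LYP-D3(BJ)/def2-SVP in the gas phase.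

The shifts in the barrier are taken in the same order. As for dispersion, at B3LYP-D3(BJ)/def2-SVP, in electronic energy, the D3(BJ) dispersion term lowers the barrier, counted from the reactant at its lowest located minimum, by 5.2 kcal/mol. With the basis set changed, going from B3LYP-D3(BJ)/def2-SVP to B3LYP-D3(BJ)/def2-TZVP//B3LYP-D3(BJ)/def2-SVP, in electronic energy in the gas phase, lowers the barrier, counted from the reactant at its lowest located minimum, by 2.2 kcal/mol. Going from B3LYP-D3(BJ)/def2-SVP to M06-2X/6-31G(d)//B3LYP-D3(BJ)/def2-SVP, in electronic energy in the gas phase, raises the barrier, counted from the reactant at its lowest located minimum, by 6.0 kcal/mol. Going from B3LYP-D3(BJ)/def2-SVP to PBE0-D3(BJ)/def2-SVP//B3LYP-D3(BJ)/def2-SVP, in electronic energy in the gas phase, raises the barrier, counted from the reactant at its lowest located minimum, by 3.4 kcal/mol. Going from B3LYP-D3(BJ)/def2-SVP to ωB97X-D/def2-TZVP//B3LYP-D3(BJ)/def2-SVP, in electronic energy in the gas phase, raises the barrier, counted from the reactant at its lowest located minimum, by 5.0 kcal/mol.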